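The ketene `C[C:2](F)=[C:9]=O` carries a methyl group and a fluorine on C2, and C9, doubly bonded to C2, carries the terminal oxygen. The aldehyde `CCC[CH:3]=[O:6]` carries a propyl chain and a hydrogen on C3, and O6 is doubly bonded to C3. The drawn product `CCC[C@@H:3]1[O:6][C:9](=O)[C@:2]1(C)F` has a four-membered ring. Reading the labels across the arrow, C2-C3 forms, C9-O6 forms, C2-C9 drops to a single bond, and C3-O6 drops to a single bond. The methyl group and the fluorine stay on C2, and the propyl chain stays on C3.

The saddle point and the minima on both sides were optimised at B3LYP-D3(BJ)/def2-SVP in the gas phase. Each other level discussed here is a single point on those structures. The discussion covers this one saddle point, and it ranks none of the levels. How high is the barrier at the level of the geometry, what is the reaction energy, and how far do both numbers differ from level to level?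

Unless something else is named, an energy here is an electronic energy at B3LYP-D3(BJ)/def2-SVP in the gas phase, and a barrier is counted from the separated molecules. For the climb to the saddle point, the calculation gives a barrier in electronic energy above the separated molecules at B3LYP-D3(BJ)/def2-SVP in the gas phase that comes to 12.0 kcal/mol. The step as a whole comes with a -45.8 kcal/mol reaction energy in electronic energy between the separate, relaxed molecules of the two sides at B3LYP-D3(BJ)/def2-SVP in the gas phase.

What does B3LYP/def2-SVP give for these structures? This single point yields a barrier in electronic energy above the separated molecules at B3LYP/def2-SVP//B3LYP-D3(BJ)/def2-SVP in the gas phase that comes to 17.5 kcal/mol. For the whole step it yields a -40.6 kcal/mol reaction energy in electronic energy between the separate, relaxed molecules of the two sides at B3LYP/def2-SVP//B3LYP-D3(BJ)/def2-SVP in the gas phase. In electronic energy in the gas phase, the change from B3LYP-D3(BJ)/def2-SVP to B3LYP/def2-SVP//B3LYP-D3(BJ)/def2-SVP raises the barrier, counted from the separated molecules, by 5.5 kcal/mol.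

What does the next level in the series give? Here the computed result is a barrier in electronic energy above the separated molecules at PBE0-D3(BJ)/def2-TZVP//B3LYP-D3(BJ)/def2-SVP in the gas phase that comes to 12.6 kcal/mol. The whole step carries a -49.0 kcal/mol reaction energy in electronic energy between the separate, relaxed molecules of the two sides at PBE0-D3(BJ)/def2-TZVP//B3LYP-D3(BJ)/def2-SVP in the gas phase. In electronic energy in the gas phase, the change from B3LYP-D3(BJ)/def2-SVP to PBE0-D3(BJ)/def2-TZVP//B3LYP-D3(BJ)/def2-SVP moves the barrier, counted from the separated molecules, by 0.6 kcal/mol, which counts as about the same.

Two basis sets then appear with one functional. The first of this pair gives a barrier in electronic energy above the separated molecules at M06-2X/6-311+G(d,p)//B3LYP-D3(BJ)/def2-SVP in the gas phase that comes to 17.2 kcal/mol, and for the whole step a -46.0 kcal/mol reaction energy in electronic energy between the separate, relaxed molecules of the two sides at M06-2X/6-311+G(d,p)//B3LYP-D3(BJ)/def2-SVP in the gas phase. In electronic energy in the gas phase, the change from B3LYP-D3(BJ)/def2-SVP to M06-2X/6-311+G(d,p)//B3LYP-D3(BJ)/def2-SVP raises the barrier, counted from the separated molecules, by 5.2 kcal/mol. The second of the pair gives a barrier in electronic energy above the separated molecules at M06-2X/def2-TZVP//B3LYP-D3(BJ)/def2-SVP in the gas phase that comes to 17.5 kcal/mol, and for the whole step a -45.5 kcal/mol reaction energy in electronic energy between the separate, relaxed molecules of the two sides at M06-2X/def2-TZVP//B3LYP-D3(BJ)/def2-SVP in the gas phase. In electronic energy in the gas phase, the change from B3LYP-D3(BJ)/def2-SVP to M06-2X/def2-TZVP//B3LYP-D3(BJ)/def2-SVP raises the barrier, counted from the separated molecules, by 5.5 kcal/mol.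

One level remains. On the structures already described, the calculation arrives at a barrier in electronic energy above the separated molecules at ωB97M-V/def2-TZVP//B3LYP-D3(BJ)/def2-SVP in the gas phase that comes to 17.6 kcal/mol. The step as a whole stands at a -47.2 kcal/mol reaction energy in electronic energy between the separate, relaxed molecules of the two sides at ωB97M-V/def2-TZVP//B3LYP-D3(BJ)/def2-SVP in the gas phase. In electronic energy in the gas phase, the change from B3LYP-D3(BJ)/def2-SVP to ωB97M-V/def2-TZVP//B3LYP-D3(BJ)/def2-SVP raises the barrier, counted from the separated molecules, by 5.6 kcal/mol.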